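`C[c:11]1[n:2][cH:8][cH:5][n:4][n:3]1.C[C:1](C)=[CH2:10]>>C[C@:11]12[N:2]=[CH:8][C@H:5]([N:4]=[N:3]1)[C:1](C)(C)[CH2:10]2`

`C[c:11]1[n:2][cH:8][cH:5][n:4][n:3]1.CS(=O)(=O)[C:1](C)=[CH2:10]>>CS(=O)(=O)[C@@:1]1(C)[C@H:5]2[CH:8]=[N:2][C@:11](C)([N:3]=[N:4]2)[CH2:10]1`

The pair shown is made of two reactions of a single class: each time, from left to right as drawn, a Diels-Alder reaction of an azine with an alkene or allene.

One group is swapped between the two: C1 of the alkene carries a second methyl group in the methyl member and a methylsulfonyl group in the methylsulfonyl member. The left-hand side of both reactions holds two separate molecules: a six-membered ring with three nitrogen atoms and one methyl substituent, and an alkene with a methylene end. The ring runs C11, N2, C8, C5, N4, N3, with its methyl substituent on C11. The alkene's double bond is C10-C1, and C10 is the methylene end. The right-hand side holds one bicyclic molecule. Two bonds form, C11-C10 and C5-C1. No bond breaks as drawn. C10-C1, C11-N3, N4-C5, C11-N2 and C8-C5 each drop to a single bond. N3-N4 and N2-C8 each rise to a double bond. C11 and C5 are now bridgeheads, joined by three bridges of two atoms each: N3-N4, N2-C8 and C10-C1. On the left-hand side the changed group stands directly on C1, a carbon of the alkene double bond. On the right-hand side it stands on that same C1, now a ring carbon bonded to C5 and C10.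

Two reaction energies within 1.0 kcal/mol of each other are too close to call; otherwise the more negative one is named as the lower; the four reaction energies are electronic energies, computed for the gas phase; the same structures, those optimised at B3LYP-D3(BJ)/def2-SVP, are used at both levels; for both members the reaction energy is taken between the separate, relaxed molecules of the two sides, right-hand side less left-hand side.

At B3LYP/def2-SVP, -2.1 kcal/mol is computed as the reaction energy of the methyl member, -3.5 kcal/mol as that of the methylsulfonyl member: the methylsulfonyl member is lower in reaction energy by 1.4 kcal/mol.

At B3LYP-D3(BJ)/def2-SVP the methyl member shows a reaction energy of -12.5 kcal/mol, the methylsulfonyl member one of -16.1 kcal/mol; the two differ by 3.6 kcal/mol, with the methylsulfonyl member the lower.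

On paper, the methylsulfonyl member's reaction forwards and the methyl member's backwards add up to an exchange, whose energy is the methylsulfonyl member's reaction energy less the methyl member's.

On going from B3LYP/def2-SVP to B3LYP-D3(BJ)/def2-SVP the reaction energy of the methyl member shifts by -10.4 kcal/mol, the one of the methylsulfonyl member by -12.6 kcal/mol; the difference was -1.4 kcal/mol and becomes -3.6 kcal/mol: a change of 2.2 kcal/mol.

From 277 reactions of this class 319 pairs were formed and counted: a reaction energy shifts by 10.3 kcal/mol in the median, a difference by 1.0 kcal/mol (sizes only); eight in ten differences change by 2.0 kcal/mol at most; ranking is possible at B3LYP/def2-SVP for 261 pairs: at B3LYP-D3(BJ)/def2-SVP the ranking comes out the same in 209, opposite in 1, too close to call in 51; the pairs counted for the class include this pair.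

If a further pair from the class is to be judged, carry the difference at B3LYP/def2-SVP over unchanged; eight times out of ten the difference at B3LYP-D3(BJ)/def2-SVP lies within 2.0 kcal/mol of that; in 209 of the 261 ranked pairs the lower member stays the same; one reaction energy alone shifts by 10.3 kcal/mol in the median, at least double the 1.0 kcal/mol of a difference; the counts compare one setting with the other and give no verdict on either level.

Carried over unchanged, this pair's difference would be off by 2.2 kcal/mol, outside the 2.0 kcal/mol allowed; and the methylsulfonyl member keeps the lower reaction energy from B3LYP/def2-SVP to B3LYP-D3(BJ)/def2-SVP.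

How often such an estimate holds was counted on some computed cases of the class; for further cases it may hold less often.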